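Notes to self on one azide and alkyne pair. The silyl case as drawn: `C[Si](C)(C)[N:8]=[N+:5]=[N-:4].c1cc([C:7]#[CH:6])co1>>C[Si](C)(C)[n:8]1[n:5][n:4][cH:6][c:7]1-c1ccoc1`. The alkyne `[CH:6]#[C:7]c1ccoc1` is the same in both reactions: a furan ring attached at C7, with a hydrogen on the terminal carbon C6. The azide chain runs N8, N5, N4. In `C[Si](C)(C)[N:8]=[N+:5]=[N-:4]` a trimethylsilyl group sits on N8, and in `[N-:4]=[N+:5]=[N:8]c1ccc(C(F)(F)F)cc1` a 4-(trifluoromethyl)phenyl group sits on that same nitrogen. Two bonds must form, N8-C7 and N4-C6, and they close a five-membered ring. The one change sits directly on an atom that gains a bond. In the product the varied group and the furan ring stand on neighbouring ring atoms, N8 and C7.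

What would one expect from the structures alone? The forecaster reasoned that the furyl alkyne would give electrons to the azide. It reasoned that an aryl ring with a trifluoromethyl group would pull the azide's empty orbital down and that this should strengthen that donation. The forecaster thought that the trimethylsilyl group would do the opposite by raising the azide's orbitals. It expected the silyl group to get in the way of the furan ring across N8-C7 as well. The forecaster expected the aryl ring to rotate clear of the furan. The forecaster concluded that the 4-(trifluoromethyl)phenyl member would have the lower barrier and that the trimethylsilyl member would lie above it by a clear margin.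

Unless something else is named, an energy here is an electronic energy at ωB97M-V/def2-TZVP on geometries from B3LYP-D3(BJ)/def2-SVP in the gas phase and a barrier is counted from the separated molecules. The blind forecast that the 4-(trifluoromethyl)phenyl member would have the lower barrier holds: the barrier in electronic energy above the separated molecules at ωB97M-V/def2-TZVP//B3LYP-D3(BJ)/def2-SVP in the gas phase for the 4-(trifluoromethyl)phenyl member, 19.3 kcal/mol, is lower than that for the trimethylsilyl member, 21.8 kcal/mol. On the size of the gap, the blind forecast of 3.0 kcal/mol for the gap by which the 4-(trifluoromethyl)phenyl member would lie below the other, both barriers taken in electronic energy above the separated molecules at ωB97M-V/def2-TZVP//B3LYP-D3(BJ)/def2-SVP in the gas phase, came out 0.5 kcal/mol too large, which counts as a hit.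

Between the two groups on N8, the barrier in electronic energy above the separated molecules at ωB97M-V/def2-TZVP//B3LYP-D3(BJ)/def2-SVP in the gas phase of the trimethylsilyl member lies 2.5 kcal/mol above that of the 4-(trifluoromethyl)phenyl member. For comparison, the barrier in electronic energy above the separated molecules at B3LYP-D3(BJ)/def2-SVP in the gas phase for the 4-(trifluoromethyl)phenyl member, 12.8 kcal/mol, is lower than that for the trimethylsilyl member, 16.0 kcal/mol.

Now the two saddle points. The bond orders are of Wiberg's kind, in the IAO basis, at B3LYP-D3(BJ)/def2-SVP. In the trimethylsilyl case the reacting atoms form a ring of five atoms at the transition state: N8, N5, N4, C6 and C7. The varied group hangs on N8. The bond to look at next is N8-C7, the one that joins N8 to the furan-bearing carbon. N8-C7 at the transition state of the trimethylsilyl member, 2.23 Å, is shorter than that bond at the transition state of the 4-(trifluoromethyl)phenyl member, 2.34 Å. Then comes N4-C6, at the other end of the azide chain. Side by side within each member, N4-C6 at the transition state of the trimethylsilyl member, 2.06 Å, is shorter than N8-C7, 2.23 Å, and N8-C7 at the transition state of the 4-(trifluoromethyl)phenyl member, 2.34 Å, is longer than N4-C6, 2.05 Å. Across the pair, the two members are about the same in the N4-C6 distance, the share of its change in bond order that N8-C7 has made and the share of its change in bond order that N4-C6 has made, all at the transition state. The transition state is early in both members. At the product end, the reaction energy in electronic energy between the separate, relaxed molecules of the two sides at ωB97M-V/def2-TZVP//B3LYP-D3(BJ)/def2-SVP in the gas phase for the 4-(trifluoromethyl)phenyl member, -70.3 kcal/mol, is lower than that for the trimethylsilyl member, -66.0 kcal/mol.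

Does the barrier go along with the N8-C7 distance at the transition state in this pair?

In this pair the lower barrier in electronic energy above the separated molecules at ωB97M-V/def2-TZVP//B3LYP-D3(BJ)/def2-SVP in the gas phase goes with the longer N8-C7 distance at the transition state.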